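`C[C@@H:7]1[CH2:5][C:6](c2ccccc2F)=[N:2]1`

C5-C7, C5-C6, N2-C7 and C6-N2 are the bonds to sort out in `C[C@@H:7]1[CH2:5][C:6](c2ccccc2F)=[N:2]1>>C/[CH:7]=[N:2]/[C:6](c1ccccc1F)=[CH2:5]`. The step drawn here, read from left to right, is a four-electron ring opening of a 1-azetine. Reactant first: `C[C@@H:7]1[CH2:5][C:6](c2ccccc2F)=[N:2]1` has a four-membered ring made of N2, C6, C5 and C7, with one double bond in it, the one between C6 and N2. Going round the ring, C7 is a stereocentre. It carries a methyl group and one hydrogen, and it has single bonds to N2 and C5. C5 is a methylene carbon with two hydrogens and no other substituent, sitting between C7 and C6. C6 carries the ortho-fluorophenyl group, attached through the ring carbon next to the one bearing fluorine. That aromatic ring takes part in none of the bond changes, and the fluorine stays where it is. Now the changes. C5-C7 breaks, and that opens the four-membered ring. No bond forms between atoms that were apart in the reactant, so everything else here is a change of bond order. The product `[CH2:5]=[C:6](/[N:2]=[CH:7]/C)c1ccccc1F` is an open chain with two new double bonds joined through N2 and C6. C5-C6 rises to a double bond, which leaves C5 as a terminal methylene end. N2-C7 rises to a double bond, and C7 now bears only its methyl group and one hydrogen besides N2. C6-N2 drops to a single bond, and C6 keeps its aryl group. The stereocentre at C7 is gone. As drawn, the methyl group and C6 lie on opposite sides of the N2-C7 double bond. Counted from the reactant at its lowest located minimum: electronic energies, gas phase, geometries from B3LYP-D3(BJ)/def2-SVP throughout. Between B3LYP/def2-SVP and B3LYP-D3(BJ)/def2-SVP this step's barrier moves by -0.2 kcal/mol: from 33.1 kcal/mol to 32.9 kcal/mol. Among the 328 steps of its class computed alike the median move is -0.3 kcal/mol; between -1.3 kcal/mol and +0.3 kcal/mol lie eight of ten: this step lies inside that span. The class's median move, -0.3 kcal/mol, is small: what counts on a next step of this class computed alike is the allowance: the barrier at B3LYP/def2-SVP with the median added came within 1.0 kcal/mol of the barrier at B3LYP-D3(BJ)/def2-SVP in eight of ten or more of these steps. Held against this step: the sum, 32.8 kcal/mol, lies 0.1 kcal/mol from the barrier at B3LYP-D3(BJ)/def2-SVP, 32.9 kcal/mol: inside the allowance.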